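`[c:5]1cc(S(=O)(N(C)C)=O)cc(C(Nc2nn[nH]n2)=O)c1OC[CH:9]=[CH2:4]`

Two bonds concern us at this board, C4-C5 and C4-C9, and here is the step that holds them: `[c:5]1cc(S(=O)(N(C)C)=O)cc(C(Nc2nn[nH]n2)=O)c1OC[CH:9]=[CH2:4]>>O=S(c1c[c:5]2c(c(c1)C(=O)Nc1nn[nH]n1)OC[CH:9][CH2:4]2)(=O)N(C)C`. C4-C5 is the new bond, drawn between the radical carbon C5 of the arene and the terminal methylene carbon C4 of the allyl group. C4-C9 becomes single, and C9 carries the unpaired electron in the product. Nothing on the drawing breaks outright. The drawing shows a closure of a six-membered ring by an aryl radical at an allyl group. The ether oxygen stands on the ring carbon next to C5, and it ties the allyl group to the arene. Elsewhere on the arene we see an amide carrying a tetrazole ring and a dimethylsulfonamide group; neither stands on a reacting atom.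

What does the drawing leave open? How close do C4 and C5 come at the transition state, and how much has C4-C9 changed there? How high is the barrier, and where does the energy of the step lie?

We begin with C4-C9 at 1.32 Å at the start of the path. Next comes C4-C5 at 2.33 Å at the saddle point, alongside C4-C9 at 1.34 Å at the saddle point. The other side of the arrow has a C4-C5 separation of 1.51 Å at the product end of the path and C4-C9 at 1.48 Å at the product end of the path.

Now the energies: gas-phase electronic energy is meant, measured from the reactant-side minimum. Energies and coordinates rest on OrbMol v2, which is a neural network potential. The calculation shows a 7.7 kcal/mol barrier. For the step as a whole we have a reaction energy of -38.8 kcal/mol, from one end of the path to the other. A single starting conformer stands behind the barrier. The potential imitates ωB97M-V in def2-TZVPD.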